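The 4-cyanophenyl member reacts as `N#Cc1ccc(/[CH:3]=[N+:7]2\CCC(=O)[N-:8]2)cc1.[CH2:5]=[O:6]>>N#Cc1ccc([C@H:3]2[N:7]3CCC(=O)[N:8]3[CH2:5][O:6]2)cc1`, and the cyclobutyl member as `O=C1CC/[N+:7](=[CH:3]\C2CCC2)[N-:8]1.[CH2:5]=[O:6]>>O=C1CC[N:7]2[C@H:3](C3CCC3)[O:6][CH2:5][N:8]12`. Both drawings share the same ring with its two adjacent nitrogens: N7 carries the formal plus charge, N8 the formal minus charge, and the ring carbonyl group stands on N8. The partner in both is formaldehyde, with C5 and O6. C3 is double-bonded to N7 and carries one hydrogen and the group that varies.

That group is the one change between the two reactions. The 4-cyanophenyl group is a benzene ring with a cyano group opposite its point of attachment. The cyclobutyl group is a saturated ring of four carbons. Each stands directly on C3, an atom that gains a bond: C3-O6 forms. N8-C5 forms in the same step, while C3-N7 and O6-C5 each drop to a single bond. The group therefore sits on a reacting atom, and two questions are open. What does exchanging it do to the barrier? And what does it do to the two new bonds at the transition state?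

The barrier comes up for answer now. Energies are given in electronic energy at ωB97M-V/def2-TZVP//B3LYP-D3(BJ)/def2-SVP in the gas phase and a barrier is counted from the separated molecules, unless something else is named. In the calculation, from the cyclobutyl member to the 4-cyanophenyl member the barrier in electronic energy above the separated molecules at ωB97M-V/def2-TZVP//B3LYP-D3(BJ)/def2-SVP in the gas phase goes up by 1.4 kcal/mol, from -3.7 kcal/mol to -2.3 kcal/mol.

Next comes the transition state of each member. By bond order is meant the Wiberg bond order in the IAO basis, by charge the IAO charge, at B3LYP-D3(BJ)/def2-SVP. The bond to ask about here is C3-O6, which grows directly on the carbon that carries the varied group. How far has it come in each member? Then there is N8-C5, the other new bond, whose nitrogen is joined to C3 through N7. How far has that one come, and what charge sits on each of C3, N8, O6 and C5? As computed, the two members are about the same in the share of its change in bond order that C3-O6 has made, the share of its change in bond order that N8-C5 has made, the charge on C3, the charge on N8, the charge on O6 and the charge on C5, all at the transition state.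

Where does the step end? In both products, C3, O6, C5, N8 and N7 lie in one new ring, and the formal charges of the starting ring are gone. For this end of the path, the calculation has it that the reaction energy in electronic energy between the separate, relaxed molecules of the two sides at ωB97M-V/def2-TZVP//B3LYP-D3(BJ)/def2-SVP in the gas phase for the cyclobutyl member, -34.8 kcal/mol, is higher than that for the 4-cyanophenyl member, -37.2 kcal/mol.

What do the two members show at the level of their optimised structures? The barrier in electronic energy above the separated molecules at B3LYP-D3(BJ)/def2-SVP in the gas phase for the 4-cyanophenyl member, -0.5 kcal/mol, is higher than that for the cyclobutyl member, -5.5 kcal/mol.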